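Start with the groups on the reacting atoms in `Cc1ccc([CH2:3][CH2:7][Se@@:1](C)=[O:8])cc1>>Cc1ccc([CH:3]=[CH2:7])cc1.C[Se:1][OH:8]`: C3 carries a benzene ring, C7 carries Se1, and Se1 carries a methyl group and O8. As drawn, from left to right, this step is a selenoxide syn elimination.

One molecule goes in, `Cc1ccc([CH2:3][CH2:7][Se@@:1](C)=[O:8])cc1`, a selenoxide with a methyl group on one side of the selenium and a two-carbon chain on the other, and that chain ends at the ring. The ring has six carbons as drawn, with a methyl group para to the chain. That ring methyl stands apart from the reacting atoms. C3 is the benzylic carbon: it bears the ring, C7, the hydrogen H3 and one further hydrogen. C7 is a methylene carbon, bonded to C3 and Se1, and its two hydrogens stay on it. Se1 is the stereocentre of the reactant, drawn with a defined configuration, and its three substituents are C7, the methyl group and O8. O8 is bonded to Se1 alone and is the atom that receives the hydrogen.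

Now the changes, all in this one step. H3 passes from C3 to O8: the H3-C3 bond breaks and the H3-O8 bond forms. The C7-Se1 bond breaks. C3-C7 rises to a double bond, and Se1-O8 drops to a single bond.

Two molecules come out. One is `[CH2:7]=[CH:3]c1ccc(C)cc1`, para-methylstyrene, whose new double bond joins C3, now bearing the ring and one hydrogen, to the methylene end C7. The other is `C[Se:1][OH:8]`, in which Se1 keeps its methyl group and O8, and O8 now bears the former H3.

On geometries from B3LYP-D3(BJ)/def2-SVP throughout: electronic energies in the gas phase, with barriers from the reactant at its lowest located minimum. This step's barrier is 17.5 kcal/mol at B3LYP/def2-SVP and 19.6 kcal/mol at B3LYP-D3(BJ)/def2-SVP: it moves by +2.1 kcal/mol. For that change the class's median is +0.7 kcal/mol over 62 steps computed alike; eight of ten lie between +0.1 kcal/mol and +1.1 kcal/mol; this step lies over the upper end of that span. In eight of ten or more of these steps the class's median, added to the barrier at B3LYP/def2-SVP, gave the barrier at B3LYP-D3(BJ)/def2-SVP to within 0.6 kcal/mol: on a next step of the class computed alike allow for that much. For this step the sum did not come within the allowance: 18.2 kcal/mol, 1.4 kcal/mol from its barrier at B3LYP-D3(BJ)/def2-SVP; taken as it is, the barrier at B3LYP/def2-SVP misses that at B3LYP-D3(BJ)/def2-SVP by 2.1 kcal/mol; this step is one of the 62 steps counted.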